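`Cl[C:8]([CH:3]=[CH2:5])=[CH2:6].COC(=O)[C:7](Br)=[CH2:9]`

Six carbon atoms, C5, C3, C8, C6, C9 and C7, make up the ring of reacting atoms at the saddle point, which is endo and holds the diene s-cis. The diene `[CH2:5]=[CH:3][C:8](=[CH2:6])Cl` carries chlorine on C8, an inner carbon, and ends in the methylene groups C5 and C6. The alkene `[CH2:9]=[C:7](Br)C(=O)OC` carries bromine and the methyl ester group on C7, while C9 is an unsubstituted methylene end. Written with its labels, the step is `Cl[C:8]([CH:3]=[CH2:5])=[CH2:6].COC(=O)[C:7](Br)=[CH2:9]>>COC(=O)[C@:7]1(Br)[CH2:5][CH:3]=[C:8](Cl)[CH2:6][CH2:9]1`.

The drawn structures fix the bond changes. C5-C7 forms and C6-C9 forms, which joins the two molecules at both ends of the diene. C5-C3 drops to a single bond, C8-C6 drops to a single bond and C7-C9 drops to a single bond, whereas C3-C8 rises to a double bond. The product `COC(=O)[C@:7]1(Br)[CH2:5][CH:3]=[C:8](Cl)[CH2:6][CH2:9]1` is a cyclohexene in which C7 has become a stereocentre bearing bromine, the ester group and two ring carbons, and in which chlorine still stands on the double bond.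

The saddle point and the minima on both sides were optimised at B3LYP-D3(BJ)/def2-SVP in the gas phase, and every other level is a single point on these structures. How high is the barrier of this step, and by how much does the number differ when another level evaluates the same structures? The convention comes before any energy: barriers are counted from the separated molecules; unless something else is named they are given in electronic energy, in the gas phase, at B3LYP-D3(BJ)/def2-SVP.

The shifts are taken level by level, beginning with the level that shares its functional name with the geometry's own. Set against B3LYP-D3(BJ)/def2-SVP, B3LYP/6-31G(d)//B3LYP-D3(BJ)/def2-SVP raises the barrier, counted from the separated molecules, by 9.9 kcal/mol, both in electronic energy in the gas phase (this shift includes the effect of dropping the dispersion correction). Next in the order of names come the two range-separated levels. Set against B3LYP-D3(BJ)/def2-SVP, ωB97X-D/def2-SVP//B3LYP-D3(BJ)/def2-SVP raises the barrier, counted from the separated molecules, by 4.5 kcal/mol, both in electronic energy in the gas phase. For the remaining one, set against B3LYP-D3(BJ)/def2-SVP, ωB97M-V/def2-TZVP//B3LYP-D3(BJ)/def2-SVP raises the barrier, counted from the separated molecules, by 7.5 kcal/mol, both in electronic energy in the gas phase.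

Now the barriers themselves, in the same order. On the optimised structures the calculation yields a barrier in electronic energy above the separated molecules at B3LYP-D3(BJ)/def2-SVP in the gas phase that comes to 8.9 kcal/mol. The second level has a barrier in electronic energy above the separated molecules at B3LYP/6-31G(d)//B3LYP-D3(BJ)/def2-SVP in the gas phase that comes to 18.7 kcal/mol. The third evaluation returns a barrier in electronic energy above the separated molecules at ωB97X-D/def2-SVP//B3LYP-D3(BJ)/def2-SVP in the gas phase that comes to 13.4 kcal/mol. The fourth entry is a barrier in electronic energy above the separated molecules at ωB97M-V/def2-TZVP//B3LYP-D3(BJ)/def2-SVP in the gas phase that comes to 16.3 kcal/mol.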